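`Fc1cccc([C@:3]23O[C@H:4]([CH:9]=[CH:2]2)[C:1](C(F)(F)F)=[C:5]3C(F)(F)F)c1>>Fc1cccc(-[c:3]2o[cH:4][c:1](C(F)(F)F)[c:5]2C(F)(F)F)c1.[CH:2]#[CH:9]`

`FC(F)(F)[C:1]1=[C:5](C(F)(F)F)[C@:3]2(C3CC3)O[C@H:4]1[CH:9]=[CH:2]2>>FC(F)(F)[c:1]1[c:5](C(F)(F)F)[c:3](C2CC2)o[cH:4]1.[CH:2]#[CH:9]`

Read from left to right, both reactions drawn here are of one class: each is a retro-Diels-Alder loss of an alkyne from a 7-oxanorbornadiene to a furan.

The same bicyclic skeleton reacts in the 3-fluorophenyl member and in the cyclopropyl member: a six-membered carbon ring spanned by an oxygen bridge. The bridgeheads are C3 and C4, and the oxygen is bonded to each of them. Two carbon paths link these bridgeheads. One runs through C2 and C9, which each carry a hydrogen and share a double bond. The other runs through C5 and C1, which share a double bond and each bear a trifluoromethyl group. In both members C3-C2 and C4-C9 break in the same step, and no bond forms between atoms that were unbonded in the reactant. C2 and C9 leave as acetylene. The oxygen stays bonded to C3 and C4, and with C5 and C1 these atoms make up the furan ring. In that ring C3-C5 rises to a double bond, C1-C4 rises to a double bond, and C5-C1 drops to a single bond; in the departing acetylene C2-C9 rises to a triple bond.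

The group that is changed sits directly on C3, an atom that loses a bond in the reaction: a 3-fluorophenyl group in the one member, a cyclopropyl group in the other. C4, the opposite bridgehead, bears a hydrogen in both. The products are acetylene and a furan that carries the varied group on C3, next to the oxygen, and trifluoromethyl groups on C5 and C1.

Every barrier below is an electronic energy in the gas phase; two barriers that lie 1.0 kcal/mol or less apart count as too close to call; a barrier means, for both members, the height above the reactant at its lowest located minimum; one set of geometries, from B3LYP-D3(BJ)/def2-SVP, serves both levels.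

At B3LYP/def2-SVP the calculation gives 34.1 kcal/mol for the 3-fluorophenyl member and 35.4 kcal/mol for the cyclopropyl member: the 3-fluorophenyl member has the lower barrier, by 1.3 kcal/mol.

At B3LYP-D3(BJ)/def2-SVP, the 3-fluorophenyl member has a barrier of 34.0 kcal/mol and the cyclopropyl member one of 35.4 kcal/mol; the 3-fluorophenyl member's is the lower by 1.4 kcal/mol.

The change from B3LYP/def2-SVP to B3LYP-D3(BJ)/def2-SVP moves the 3-fluorophenyl member's barrier by -0.1 kcal/mol and the cyclopropyl member's by 0.0 kcal/mol; the cyclopropyl member's barrier less the 3-fluorophenyl member's makes a gap of +1.3 kcal/mol before the change and of +1.4 kcal/mol after, a move of 0.1 kcal/mol.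

Across 202 counted pairs of 157 reactions in this class, a barrier's move has a median size of 0.4 kcal/mol, a gap's move one of 0.2 kcal/mol, and eight of ten gaps move by no more than 0.4 kcal/mol; of the 92 pairs whose gap is called at B3LYP/def2-SVP, the order at B3LYP-D3(BJ)/def2-SVP is the same in 88, the reverse in none and too close to call in 4; the count takes in this pair too.

As for a further pair of this class, the gap at B3LYP-D3(BJ)/def2-SVP is usually found within 0.4 kcal/mol of the gap at B3LYP/def2-SVP; a single barrier is another matter: its median move, 0.4 kcal/mol, is at least twice the gap's, 0.2 kcal/mol; how true either level is lies outside these numbers.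

This pair's gap moves by 0.1 kcal/mol, within the allowance of 0.4 kcal/mol; the pair's order holds: the 3-fluorophenyl member has the lower barrier at B3LYP/def2-SVP and at B3LYP-D3(BJ)/def2-SVP.

How often such an estimate holds was counted on some computed cases of the class; for further cases it may hold less often.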